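`C[C@:5]1(C2CCC2)[CH2:4][C:7](=O)[O:9]1`

Bonds to break: C4-C7 and C5-O9. Bonds that gain order: C4-C5 rises to a double bond, and O9-C7 rises to a double bond. Nothing joins two atoms that were unconnected in the reactant. Written out with labels, the step is `C[C@:5]1(C2CCC2)[CH2:4][C:7](=O)[O:9]1>>C[C:5](C1CCC1)=[CH2:4].O=[C:7]=[O:9]`.

The reactant is `C[C@]1(C2CCC2)CC(=O)O1`, labelled `C[C@:5]1(C2CCC2)[CH2:4][C:7](=O)[O:9]1`. Its small ring has four atoms, in this order: C5, C4, C7, O9, and back to C5. It is a cyclic ester: C7 is the carbonyl carbon, with a double bond to an oxygen outside the ring and a single bond to the ring oxygen O9. C4 is a plain methylene between C5 and C7, with two hydrogens and no other group. C5 has four different neighbours: O9, C4, a methyl group and a cyclobutyl group, and it is drawn as a stereocentre. The cyclobutyl group is a second four-membered ring, all carbon, tied to C5 through one of its ring carbons. None of its bonds changes in this reaction, and the methyl group stays as it is.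

Two molecules come out. One is the hydrocarbon `[CH2:4]=[C:5](C)C1CCC1`: C5 and C4 are its two double-bond carbons, C4 is now a methylene end, and C5 keeps the methyl group and the cyclobutyl group. C5 has three neighbours in this product, and the drawn stereocentre is gone. The other is `O=[C:7]=[O:9]`, carbon dioxide: C7 sits in the centre, with O9 and the former carbonyl oxygen as its two oxygens. Of the four atoms of the small ring, two end up in the hydrocarbon and two in the carbon dioxide. Both substituents stay with the hydrocarbon, on C5.

For this reaction's class there is a card, counted over 30 reactions that we computed ourselves; as drawn, each is a loss of carbon dioxide from a beta-lactone ([2+2] cycloreversion to an alkene), and each has a path that joins its two ends; all of them start from a 4,4-disubstituted beta-lactone, and vary in the group on the ring carbon of the beta-lactone that bears the ring oxygen and a methyl group. At ωB97M-V/def2-TZVP//B3LYP-D3(BJ)/def2-SVP in the gas phase, all energies are electronic; a barrier counts from the minimum at the reactant end of the path. From 36.6 kcal/mol to 41.0 kcal/mol run the middle eight tenths of the card's barriers; the median of all is 38.9 kcal/mol. With each member left out in turn, the median of the others misses its barrier by 1.5 kcal/mol on the mean and comes within two kcal/mol for 70% of them. This reaction's own estimate, made without it, is 38.9 kcal/mol. Calculated, the barrier is 36.5 kcal/mol. Among the card's barriers this one lies at the lower edge of the span that holds eight of ten. The estimate came out 2.4 kcal/mol too high, a miss larger than the card's mean error of 1.5 kcal/mol. At the saddle point, C4-C7 measures 1.69 Å to 1.76 Å in eight of ten of the card's reactions, 1.73 Å by the card's estimate and 1.74 Å in the calculation; C5-O9 measures 2.18 Å to 2.29 Å in eight of ten of the card's reactions, 2.23 Å by the card's estimate and 2.24 Å in the calculation. The saddle point is central, judged by how far the bond changes have come.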